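Bonds to make and break, with the labels as in `CNC(=O)[CH2:2][CH2:9][O:5][C:4](C)=[O:6]>>CNC(=O)[CH:2]=[CH2:9].C[C:4](=[O:5])[OH:6]`: H2-O6 forms, H2-C2 breaks, C9-O5 breaks, C2-C9 rises to a double bond, O5-C4 rises to a double bond, and C4-O6 drops to a single bond. The step drawn here, read from left to right, is an ester pyrolysis (syn elimination of an acid from a carboxylic or carbonic ester).

Note to self, count them: one new bond, two broken bonds, and three bonds that change their order. Six entries to keep straight, and all of them sit on six atoms.

Now the molecules. The reactant `CNC(=O)[CH2:2][CH2:9][O:5][C:4](C)=[O:6]` has an amide at one end and an ester of acetic acid at the other, with a chain of two carbons, C2 and C9, between them. With labels it is `CNC(=O)[CH2:2][CH2:9][O:5][C:4](C)=[O:6]`. C2 stands right next to the amide carbonyl carbon and carries H2 and another hydrogen. C9 is a methylene carbon: two hydrogens, a bond to C2, a bond to O5. The amide nitrogen carries a methyl group and a hydrogen, and it stands two bonds away from C2. C4 is the ester carbonyl carbon, with a methyl group, a double bond to O6 and a single bond to O5.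

So the hydrogen H2 leaves C2 and ends up on O6, while O5 leaves C9 and stays on C4. The two oxygens swap roles: in the acid `C[C:4](=[O:5])[OH:6]`, which is acetic acid, O5 is the carbonyl oxygen and O6 is the hydroxyl oxygen carrying the former H2. The other product, `[CH2:9]=[CH:2]C(=O)NC`, keeps the amide group whole. Its new double bond runs between C2 and C9, with the amide carbonyl on C2, one hydrogen left on C2, and C9 as a methylene end with its two hydrogens. The two methyl groups and the amide nitrogen have none of their bonds on my list of changes. At the saddle point the reacting atoms form a ring of six atoms: H2, C2, C9, O5, C4 and O6.

Energies are electronic, at B3LYP-D3(BJ)/def2-SVP in the gas phase, counted from the minimum at the reactant end of the path; how far a bond has come means the share made of its change in Wiberg bond order between the path's two ends. 45.8 kcal/mol is the barrier, +9.8 kcal/mol the reaction energy. The saddle point in numbers: H2-O6 1.24 Å (bond order 0.42), H2-C2 1.38 Å (bond order 0.40) and C9-O5 1.90 Å (bond order 0.44). 54%: so far, on the mean, the three forming and breaking bonds have come at the saddle point; over 208 steps of the class, computed alike, the median is 53%, and the middle eight tenths run from 50% to 55%: this step lies at the upper edge of that span, within a point of its end. Up to a reaction energy of +8.8 kcal/mol, their median, these steps make up the less uphill half, with saddle points at a median of 52%; the other half at 53%: within a point of each other: in this class the two halves do not part; this step is of the more uphill half. From class to class: of the 154 classes computed alike, the third whose median reaction energies are the most downhill (-108.0 kcal/mol to -35.0 kcal/mol) has its classes' saddle points at a median of 26%, the middle third 39%, the third at the uphill end (-10.0 kcal/mol to +38.3 kcal/mol) 51%; this step's class, at +8.8 kcal/mol, is of the last third; for related steps textbooks know this direction, the more downhill the earlier the saddle point, as the Hammond postulate. Within 3 points of the median of this step's class: there lie eight of ten or more of its steps, and so much a next step of the class has to allow for.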